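`O=[S@@:5]1[CH2:6][CH:2]=[CH:9][C@H:7](C2CCC2)[O:4]1`

The ring to keep my eye on runs S5, C6, C2, C9, C7, O4 and back to S5, in `O=[S@@:5]1[CH2:6][CH:2]=[CH:9][C@H:7](C2CCC2)[O:4]1>>O=[S:5]=[O:4].C1CC(/[CH:7]=[CH:9]\[CH:2]=[CH2:6])C1`. As drawn, from left to right, this step is a retro-hetero-Diels-Alder loss of sulfur dioxide from a sultine to a diene. On the left stands one molecule, the sultine `O=[S@@]1CC=C[C@H](C2CCC2)O1`. On the right stand two, sulfur dioxide `O=S=O` and the diene `C=C/C=C\C1CCC1`.

Going round the ring of the sultine, atom by atom. S5 sits between C6 and O4 and also carries a doubly bonded oxygen outside the ring; that oxygen has no label in the reaction. C6 is a methylene carbon, with two hydrogens and bonds to S5 and C2. C2 and C9 are the two alkene carbons, each with one hydrogen, and C2-C9 is the double bond of the ring as drawn. C7 sits between C9 and O4 and carries one hydrogen and a cyclobutyl group. That cyclobutyl group and the outer oxygen on S5 are the two substituents on the reacting atoms apart from hydrogen. S5 and C7 are both drawn as stereocentres.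

Now the bonds. Two bonds break, C6-S5 and C7-O4, and these two cuts open the ring at both sides of the sulfur-oxygen unit. That unit leaves as sulfur dioxide, with S5 bonded to O4 and to the outer oxygen. No bond forms between atoms that start apart. The rest of the change is a reshuffle along bonds already present. C6-C2 rises to a double bond. C9-C7 rises to a double bond. C2-C9 drops to a single bond. O4-S5 rises to a double bond.

In the product chain, C6 is the terminal methylene end, and C7 is the other end of the diene and still carries its cyclobutyl group. The C9-C7 double bond is drawn cis, with the cyclobutyl group and the C2 end on the same side. The cyclobutyl ring is drawn alike on both sides of the arrow. At the saddle point the reacting atoms form a ring of six atoms, exo in shape.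

Counted from the minimum at the reactant end of the path, the energies are electronic, at B3LYP-D3(BJ)/def2-SVP in the gas phase; how far a bond has come is measured by the share made of its change in Wiberg bond order from end to end of the path. This step's barrier is 22.2 kcal/mol and its reaction energy +9.9 kcal/mol. At the saddle point C6-S5 measures 2.31 Å (bond order 0.41) and C7-O4 measures 2.00 Å (bond order 0.36). At the saddle point the two breaking bonds have come 58% of their way on the mean; its class, 276 steps computed alike, has a median of 55%, with eight of ten from 53% to 57%: this step lies at the upper edge of that span, within a point of its end. Up to a reaction energy of +7.3 kcal/mol, their median, these steps make up the less uphill half, with saddle points at a median of 54%; the other half at 56%: in this class the bonds have come less far at the saddle points of the less uphill steps; this step is of the more uphill half. The 167 classes computed alike, cut in three by their median reaction energies: in the most downhill third (-107.9 kcal/mol to -35.0 kcal/mol) the classes' saddle points lie at a median of 26%, in the middle third at 39%, in the third at the uphill end (-7.8 kcal/mol to +38.4 kcal/mol) at 51%; this step's class, at +7.3 kcal/mol, is of the last third; for related steps textbooks know this direction, the more downhill the earlier the saddle point, as the Hammond postulate. Eight of ten or more of the steps of this step's class keep within 2 points of its median; allow for as much on a next step of the class; less far the less uphill that next step is.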